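Start at the reactant end of the path and accept only what the drawing shows: `CS(=O)(=O)[N:6]=[N+:3]=[N-:7].COC(OC)[C:8]#[CH:1]>>COC(OC)[c:8]1[n:6](S(C)(=O)=O)[n:3][n:7][cH:1]1`. As drawn, from left to right, this step is a 1,3-dipolar cycloaddition of an azide to an alkyne.

Read the left side atom by atom. In the azide, N6 carries the methylsulfonyl group and is bonded to N3, the central nitrogen, and N3 is bonded to N7, the terminal nitrogen. The formal charges are drawn on N3, plus, and on N7, minus. In the alkyne, C1 is the terminal carbon and carries a hydrogen, while C8 carries a carbon that bears two methoxy groups and a hydrogen. C8-C1 is drawn as a triple bond.

Now check the right side against that. N6 still holds the sulfur of the methylsulfonyl group, and the carbon with the two methoxy groups still stands on C8. The new bonds as drawn are N6-C8 and N7-C1, and the drawing marks no bond as breaking. The product contains a five-membered ring. The drawing thus pairs the nitrogen bearing the sulfonyl group with the substituted carbon, and the terminal nitrogen with the terminal carbon. It gives no energy and no distance, and those are what a sceptic wants to see.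

Any figure needs its terms stated: the level is B3LYP-D3(BJ)/def2-SVP in the gas phase, the energies are given in electronic energy and a barrier is counted from the complex of the two partners, unless something else is named. In the same way, the charges are IAO charges and the bond orders are of Wiberg's kind, in the IAO basis.

Take the pairs N6 with C8 and N7 with C1: what separates them at a point on the climb, and at what energy? 26% into the stretch of the path in which the bonds change, the electronic energy at B3LYP-D3(BJ)/def2-SVP in the gas phase stands at 18.9 kcal/mol above the complex of the two partners; N6-C8 is 2.25 Å long (bond order 0.20), N7-C1 is 2.21 Å long (0.26).

Where, in that stretch, does the transition state actually lie? The transition state lies at 31% of the stretch of the path in which the bonds change.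

How high does it stand at the level of the geometry, and how high at a second level? The climb comes out as a barrier of 19.3 kcal/mol at B3LYP-D3(BJ)/def2-SVP in the gas phase, in electronic energy, above the complex of the two partners. Beside it stands a barrier of 23.1 kcal/mol at ωB97M-V/def2-TZVP//B3LYP-D3(BJ)/def2-SVP in the gas phase, in electronic energy, above the complex of the two partners.

Is a transition state at that place early or late when the bond orders are the test? Early or late is judged here by the bond orders: on average the two forming bonds have come 23% of their way at the transition state (early under 40%, late over 60%), which makes it early; the place on the way, in per cent of the stretch, is a second measure. The path has a single stage.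

What do N6-C8 and N7-C1 show at the next point worth checking? 76% into the stretch of the path in which the bonds change, the electronic energy at B3LYP-D3(BJ)/def2-SVP in the gas phase stands at 15.8 kcal/mol below the complex of the two partners; N6-C8 is 1.75 Å long (bond order 0.84), N7-C1 is 1.58 Å long (1.02). The point at 76% of that stretch is not the path's end: its energy stands 45.3 kcal/mol above the minimum at the product end of the path. The calculation assigns the step a -61.1 kcal/mol reaction energy at B3LYP-D3(BJ)/def2-SVP in the gas phase, in electronic energy, between the minima at the two ends of the path.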